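Here is the whole step, start to end: `[Pd+:2]<-1<-2([c:3]3cccc(c3CC/C(NC(Nc3ccc(C#N)cc3)=S)=N\[H])Cl)(<-[P:1](C)(CCC[P:6]1(C)C)C)<-[CH2:4]=[CH2:5]2>>[Pd+:2]<-1<-23(<-[cH]4ccc(Cl)c([c:3]42[CH2:4][CH2:5]3)CC/C(=N\[H])NC(Nc2ccc(C#N)cc2)=S)<-[P:1](CCC[P:6]1(C)C)(C)C`. I walk the start structure from its far end, beginning at the nitrile on a benzene ring. The para carbon of that ring carries a nitrogen of a thiourea. The other thiourea nitrogen sits on an amidine carbon, which has an imine nitrogen with its hydrogen. From that carbon, an ethylene link runs to a second benzene ring, the one with chlorine on it. The link sits on the ring carbon between C3 and the carbon with the chlorine, and C3 itself is bonded to the metal, Pd2. At the start Pd2 bears bis(dimethylphosphino)propane. Ethene, C4-C5, fills out the set, held side-on through both carbons. Behind both energies and geometries stands a neural network potential named OrbMol v2. The system is a cation with one charge, computed without a counterion.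

Now, what does the drawing say about the change? The change drawn is an insertion of an alkene into a bond between cationic palladium and an aryl carbon. As drawn, C3-C4 forms, Pd2-C4 breaks, Pd2-C3 loosens and C4-C5 drops from a double to a single bond. In the end structure, C3 carries C4, and C5 sits on Pd2. At the start C3 stands across Pd2 from P1, at the end C5 from P6, and no rearranged form was examined.

The drawing leaves a few things open, and these go in my notes as questions. Where does the alkene lie at the start? The alkene starts near the plane of the other ligands, so no turn from an upright form is in the barrier. What becomes of the ring once it has moved? The ring that moved stays on Pd2 at the end, side-on through C3 and its neighbour. How far apart are C3 and C4 along the way? C3-C4 is 2.65 Å at the outset, 2.03 Å at the top and 1.52 Å at the finish. And what happens to the metal's hold on the carbons involved? Pd2-C3 is 2.07 Å at the outset and 2.15 Å at the top. Pd2-C4 measures 2.31 Å at the top, against 2.34 Å at the outset and 2.77 Å at the finish. At the top Pd2-C5 is 2.11 Å, at the finish 2.07 Å. Does the alkene carbon pair keep its bond intact? C5-C4 is 1.36 Å at the outset, 1.42 Å at the top and 1.53 Å at the finish. How do the phosphorus atoms respond? Pd2-P1 moves from 2.38 Å at the outset to 2.29 Å at the top and to 2.24 Å at the finish. Pd2-P6 moves from 2.30 Å through 2.33 Å at the top to 2.39 Å. The angle P1-Pd2-P6 passes from 93° through 94° at the top to 97°.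

OrbMol v2 aims to copy ωB97M-V/def2-TZVPD; a small network trained at this level on similar steps corrected its electronic energies. Last questions for these notes: what does the climb cost, and where does the final form sit? Numbers mean gas-phase electronic energy, measured from the starting minimum. The step has an activation barrier of 7.7 kcal/mol. One initial conformer underlies the barrier. Counted from the start, the final form is 16.7 kcal/mol lower. That end point faces a barrier of 24.4 kcal/mol for the way back.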